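`C[Si](C)(C)[N:2]=[N+:9]=[N-:8].Cl[C:3]#[CH:6]`

Notes on this one, straight from the drawing: a trimethylsilyl group sits on N2, the nitrogen at one end of the azide chain, while a chlorine sits on C3 and a hydrogen on C6 of the alkyne: `C[Si](C)(C)[N:2]=[N+:9]=[N-:8].Cl[C:3]#[CH:6]>>C[Si](C)(C)[n:2]1[n:9][n:8][cH:6][c:3]1Cl`. The step drawn here, read from left to right, is a 1,3-dipolar cycloaddition of an azide to an alkyne.

The azide is trimethylsilyl azide. Three methyl groups and N2 are attached to the silicon, and the chain runs N2, N9, N8, with a formal positive charge on N9 and a formal negative charge on N8. N2 carries no formal charge and is the one nitrogen with a substituent. The alkyne is chloroacetylene, a molecule with two carbons: C3 bears the chlorine, C6 bears the hydrogen, and C3-C6 is drawn as a triple bond.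

Two bonds form, N2-C3 and N8-C6, and each joins an end of the azide chain to a carbon of the alkyne. The pairing as drawn puts the nitrogen with the silyl group on the carbon with the chlorine, and the end nitrogen N8 on the carbon with the hydrogen. N9, the middle nitrogen, gets no new partner. No bond breaks as drawn. N2-N9, N9-N8 and C3-C6 are the three bonds whose order changes. The silicon-nitrogen bond, the carbon-chlorine bond and the bond from C6 to its hydrogen all stay in place. At the saddle point, the reacting atoms N2, N9, N8, C6 and C3 form a ring of five atoms.

New in the product is a neutral five-membered triazole ring: one ring nitrogen bears the trimethylsilyl group, the ring carbon next to it bears the chlorine, and the other ring carbon bears the hydrogen.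

Both barriers are electronic energies in the gas phase, counted from the separated molecules, on geometries from B3LYP-D3(BJ)/def2-SVP. Between B3LYP/def2-SVP and B3LYP-D3(BJ)/def2-SVP this step's barrier moves by -6.7 kcal/mol: from 22.2 kcal/mol to 15.5 kcal/mol. Its class, 131 steps computed alike, has a median of -6.6 kcal/mol for that change, with eight of ten from -8.0 kcal/mol to -5.2 kcal/mol: this step lies inside that span. Add the class's median to a barrier at B3LYP/def2-SVP: in eight of ten or more of these steps the sum lay within 1.4 kcal/mol of the barrier at B3LYP-D3(BJ)/def2-SVP; on a next step of the class allow for as much. This step's own sum, 15.6 kcal/mol, misses its barrier at B3LYP-D3(BJ)/def2-SVP by 0.1 kcal/mol: within the allowance; taken as it is, the barrier at B3LYP/def2-SVP misses that at B3LYP-D3(BJ)/def2-SVP by 6.7 kcal/mol; this step is one of the 131 steps counted.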